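`CCC(=O)[C:9]1=[C:5](Cl)[CH2:3][S:4](=O)(=O)[CH2:7]1`

Chlorine sits on C5 and a propanoyl group on C9 in the reactant `CCC(=O)[C:9]1=[C:5](Cl)[CH2:3][S:4](=O)(=O)[CH2:7]1`; C5 and C9 are the two alkene carbons of a five-membered ring, and the sulfur S4, which carries two oxygens, completes that ring between C3 and C7. The reaction as drawn is `CCC(=O)[C:9]1=[C:5](Cl)[CH2:3][S:4](=O)(=O)[CH2:7]1>>CCC(=O)[C:9]([C:5](Cl)=[CH2:3])=[CH2:7].O=[S:4]=O`. The step drawn here, read from left to right, is a cheletropic loss of sulfur dioxide from a 3-sulfolene to a diene. The product side holds two molecules. One is the open-chain diene `CCC(=O)[C:9]([C:5](Cl)=[CH2:3])=[CH2:7]`, and the other is sulfur dioxide, `O=[S:4]=O`, whose sulfur S4 is bonded to oxygen alone. The bonds C3-S4 and C7-S4 break, and the ring opens. Beside their ring bonds, C3 and C7 carry hydrogens alone, and each becomes a methylene end of the diene. C3-C5 rises to a double bond, and C9-C7 rises to a double bond. C5-C9, the double bond of the ring, drops to a single bond. The diene chain runs C3, C5, C9, C7. In the diene, the C3-C5 double bond carries the chlorine at C5, and the C9-C7 double bond carries the propanoyl group at C9, with the ketone carbon bonded directly to C9.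
Each reaction energy is taken between the separate, relaxed molecules of the two sides; electronic energies in the gas phase are used throughout; one set of geometries, optimised at B3LYP-D3(BJ)/def2-SVP, serves both levels. At B3LYP-D3(BJ)/def2-SVP this step's reaction energy is 8.3 kcal/mol; at B3LYP-D3(BJ)/def2-TZVP it is 14.0 kcal/mol: a shift of +5.7 kcal/mol. Among the 493 steps counted for this class, the median shift is +4.1 kcal/mol and eight of ten fall between +2.3 kcal/mol and +5.6 kcal/mol; this step, one of those counted, lies over that span. With a further step of this class in hand, the class's rule gives its reaction energy at B3LYP-D3(BJ)/def2-TZVP as the one at B3LYP-D3(BJ)/def2-SVP plus 4.1 kcal/mol; the margin is 1.8 kcal/mol (how far the span above reaches from its median); the margin is on the shift between the two levels alone, not on how accurate either level is. Applied to this step, the rule turns 8.3 kcal/mol into 12.4 kcal/mol (plus 4.1 kcal/mol); at B3LYP-D3(BJ)/def2-TZVP the calculation gives 14.0 kcal/mol; 1.6 kcal/mol apart, inside the margin; since the margin is the span's longer side, a step beyond the end nearer the median can still lie inside it.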